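`C/[C:7](C1OCCO1)=[S+:9]\[O-:3].O=C[CH:8]=[CH2:6]>>C[C@@:7]1(C2OCCO2)[S:9][O:3][CH2:6][C@@H:8]1C=O`

`C/[C:7](C1OCCO1)=[S+:9]\[O-:3].C[CH:8]=[CH2:6]>>C[C@:7]1(C2OCCO2)[S:9][O:3][CH2:6][C@H:8]1C`

The two reactions drawn here belong to one class: read from left to right, each is a 1,3-dipolar cycloaddition of a sulfine (a thiocarbonyl oxide) to an alkene.

The single change between the two structures is the group on C8: a formyl group in the formyl member, a methyl group in the methyl member. C8 is itself a reacting atom, one of the two alkene carbons, and the group stands directly on it. The other alkene carbon, C6, is a terminal methylene end. The alkene of the formyl member is propenal, and that of the methyl member is propene. Both members share one sulfine. Its carbon, C7, bears a methyl group and a dioxolane ring, a five-membered ring with two oxygen atoms, attached through the ring carbon between those oxygens. C7 is double-bonded to S9, which carries a formal positive charge, and S9 is bonded to O3, which carries a formal negative charge. In both reactions two bonds form: C7-C8 and O3-C6. C7-S9 drops to a single bond, and C8-C6 drops to a single bond. Each product is a neutral five-membered ring of C7, S9, O3, C6 and C8. In it, C7 keeps its methyl group and dioxolane ring, and C8 keeps the group that distinguishes the member.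

The numbers compared are electronic energies in the gas phase; the zero of both barriers is the separated molecules; the energies at both levels rest on the geometries optimised at B3LYP-D3(BJ)/def2-SVP; two barriers that lie 1.0 kcal/mol or less apart count as too close to call.

The formyl member comes to a barrier of 19.2 kcal/mol at M06-2X/def2-TZVP, the methyl member to one of 24.3 kcal/mol, a gap of 5.1 kcal/mol with the formyl member as the lower.

At ωB97M-V/def2-TZVP one finds a barrier of 19.7 kcal/mol for the formyl member and of 24.5 kcal/mol for the methyl member: the formyl member has the lower one, by 4.8 kcal/mol.

The change from M06-2X/def2-TZVP to ωB97M-V/def2-TZVP moves the formyl member's barrier by +0.5 kcal/mol and the methyl member's by +0.2 kcal/mol: the gap (the methyl member's barrier less the formyl member's) goes from +5.1 kcal/mol to +4.8 kcal/mol and so moves by 0.3 kcal/mol.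

Over 481 counted pairs, made of 378 reactions of this class, a gap moves by 0.2 kcal/mol in the median where a barrier moves by 0.3 kcal/mol (sizes alone), and by 0.4 kcal/mol or less in eight pairs of ten; of the 337 pairs whose gap is called at M06-2X/def2-TZVP, the order is kept at ωB97M-V/def2-TZVP by 320, turned round by none and too close to call for 17; this pair is one of those counted.

As for a further pair of this class, take the gap at M06-2X/def2-TZVP as the estimate of the gap at ωB97M-V/def2-TZVP, usually to within 0.4 kcal/mol; a barrier by itself moves by 0.3 kcal/mol in the median, more than a gap (0.2 kcal/mol) but less than twice as far; these numbers leave aside how near either level comes to the truth.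

Worked on this pair: a move of 0.3 kcal/mol, within the 0.4 kcal/mol that eight of ten keep; the order of the two holds, with the formyl member the lower at M06-2X/def2-TZVP as at ωB97M-V/def2-TZVP.

How often such an estimate holds was counted on some computed cases of the class; for further cases it may hold less often.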